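A: Start with the reactant, `[H]/N=C\[CH2:4][CH2:8][CH:9]=[C:2]=[CH:5]N`. C4 is a methylene carbon next to the imine carbon, and it carries H4. C8 is the next methylene, and it is joined to C9, the near end of an allene. C2 is the central allene carbon, and C5, the other end, bears the amino group.

B: And the products?

A: Two fragments, `[H]/N=C\[CH:4]=[CH2:8]` and `N[CH2:5][C:2]#[CH:9]`. The imine keeps C4 and C8, now drawn as a vinyl group. The amine keeps C5, C2 and C9, now drawn as a terminal alkyne with a methylene at C5.

B: Then read off the bonds for me.

A: H4-C4 breaks and C5-H4 forms, so the hydrogen crosses from the imine side to the amino-bearing carbon. C9-C8 breaks, which splits the chain. C4-C8 rises to a double bond. C2-C9 goes from a double to a triple bond as drawn, and C5-C2 drops to a single bond.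

B: Six bonds change. What holds them in one step?

A: At the saddle point the reacting atoms H4, C4, C8, C9, C2 and C5 form a ring of six atoms.

B: Where was that saddle point located, and how are the energies counted?

A: For everything that comes next, the level is B3LYP-D3(BJ)/def2-SVP in the gas phase and the energies are given in electronic energy, unless something else is named; a barrier is counted from the minimum at the reactant end of the path. The minima on both sides of the saddle point were optimised there too, and every other level is a single point on those geometries.

B: Then my questions are plain. How high is the climb, and how far does the number move from one level to another?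

A: As the calculation has it, the barrier in electronic energy above the minimum at the reactant end of the path in the gas phase, always with the saddle point and the minima on both sides as optimised at B3LYP-D3(BJ)/def2-SVP, comes to 57.7 kcal/mol at B3LYP-D3(BJ)/def2-SVP, 58.6 kcal/mol at B3LYP/def2-SVP, 60.3 kcal/mol at M06-2X/def2-TZVP and 61.6 kcal/mol at ωB97M-V/def2-TZVP.

B: What about the energy between the two ends of the path?

A: At the geometry's own level the calculation gives a reaction energy in electronic energy between the minima at the two ends of the path at B3LYP-D3(BJ)/def2-SVP in the gas phase that comes to 30.4 kcal/mol. With the dispersion term left out it gives a reaction energy in electronic energy between the minima at the two ends of the path at B3LYP/def2-SVP//B3LYP-D3(BJ)/def2-SVP in the gas phase that comes to 29.6 kcal/mol.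

B: And the two triple-zeta levels?

A: One gives a reaction energy in electronic energy between the minima at the two ends of the path at M06-2X/def2-TZVP//B3LYP-D3(BJ)/def2-SVP in the gas phase that comes to 27.2 kcal/mol. The other gives a reaction energy in electronic energy between the minima at the two ends of the path at ωB97M-V/def2-TZVP//B3LYP-D3(BJ)/def2-SVP in the gas phase that comes to 27.7 kcal/mol.

B: Now the shifts of the barrier, in the same order of levels.

A: According to the calculation, going from B3LYP-D3(BJ)/def2-SVP to B3LYP/def2-SVP//B3LYP-D3(BJ)/def2-SVP, in electronic energy in the gas phase, moves the barrier, counted from the minimum at the reactant end of the path, by 0.9 kcal/mol, which counts as about the same.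

B: Next level.

A: By the same reckoning, going from B3LYP-D3(BJ)/def2-SVP to M06-2X/def2-TZVP//B3LYP-D3(BJ)/def2-SVP, in electronic energy in the gas phase, raises the barrier, counted from the minimum at the reactant end of the path, by 2.6 kcal/mol.

B: And the remaining one?

A: There the calculation finds that going from B3LYP-D3(BJ)/def2-SVP to ωB97M-V/def2-TZVP//B3LYP-D3(BJ)/def2-SVP, in electronic energy in the gas phase, raises the barrier, counted from the minimum at the reactant end of the path, by 3.9 kcal/mol.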